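Start with what the drawing puts at the reacting atoms: `COC(=O)C[C:2]#[N+:6][N-:7][C:4](OC)=[O:1]>>COC(=O)C[c:2]1[n:6][n:7][c:4](OC)[o:1]1`. What sits on C2? A methylene group, and that methylene carries a methyl ester group. And on C4? A methoxy group, with O1 doubly bonded to the same carbon. As drawn, from left to right, this step is a ring closure of an N-acyl nitrile imine to a 1,3,4-oxadiazole. The ring closes through the carbonyl oxygen of the alkoxycarbonyl group on nitrogen, not through that group's alkoxy oxygen. What is the reactant, then? You have an open chain in which C2 is triply bonded to N6; N6 bears a formal plus charge, and its neighbour N7 bears a formal minus charge and is bonded to C4. What is the product? You have a five-membered ring made of C2, N6, N7, C4 and O1. Which bond is new? C2-O1 forms, and that closes the ring. What happens to the bonds next to it? C2-N6 is drawn triple in the reactant and double in the product, N7-C4 rises to a double bond, and C4-O1 drops to a single bond. The product carries neither of the two formal charges. The structures are the gas-phase ones throughout, and a solvent model is laid on them in single-point calculations; barriers are heights above the reactant at its lowest located minimum; the barriers told here are electronic energies, all at B3LYP-D3(BJ)/def2-SVP. This step's barrier is 11.4 kcal/mol in the gas phase and 13.2 kcal/mol in a conductor-like polarizable continuum model of acetonitrile: a change of +1.8 kcal/mol. Among the steps counted for the class, 134 in all, the median of the shifts is +1.5 kcal/mol, and +0.6 kcal/mol to +1.9 kcal/mol is the span of eight in ten; this step, itself counted, lies within that span. Should a further step of the class come up, the barrier in the conductor-like model of acetonitrile is estimated as the one in the gas phase plus 1.5 kcal/mol; the margin that goes with the estimate is 0.9 kcal/mol, the farthest that the span runs from its median; the margin speaks of the shift alone and leaves open whether the continuum model is right; the margin of this class is larger than half of its median shift (0.9 kcal/mol against 1.5 kcal/mol): in eight of ten counted steps the barrier shifts the same way, by +0.6 kcal/mol at one end and +1.9 kcal/mol at the other. With this step's own numbers the rule reads 11.4 kcal/mol plus 1.5 kcal/mol, or 12.9 kcal/mol, and the calculation in the conductor-like model of acetonitrile has 13.2 kcal/mol, so that 0.3 kcal/mol lies between the two, inside the margin; with nothing added the gap would be 1.8 kcal/mol.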